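I start with the drawn structures. The three-nitrogen partner is `C/[N:2]=[N+:5](\C)[N-:6]c1ccc(Br)cc1`. I read it from end to end. N2 carries a methyl group and is joined by a double bond to N5. N5 is the middle nitrogen, and it carries the second methyl group and the formal positive charge. N6 carries the formal negative charge and the bromophenyl ring. The two ends of the chain differ: a methyl group on one, an aryl group on the other. The second partner is the alkyne `FC(F)(F)[C:4]#[CH:7]`. C4 carries the trifluoromethyl group. C7 carries only its hydrogen. This pair of ends differs as well.

What has to happen? Each end of the chain must bond to one carbon of the triple bond. The reacting atoms then form a ring of five atoms: N2, N5, N6, C4 and C7. I see two ways to do that. On path 2, N2-C4 and N6-C7 form: `C/[N:2]=[N+:5](\C)[N-:6]c1ccc(Br)cc1.FC(F)(F)[C:4]#[CH:7]>>C[N:2]1[N:5](C)[N:6](c2ccc(Br)cc2)[CH:7]=[C:4]1C(F)(F)F`. On path 1, N2-C7 and N6-C4 form: `C/[N:2]=[N+:5](\C)[N-:6]c1ccc(Br)cc1.FC(F)(F)[C:4]#[CH:7]>>C[N:2]1[N:5](C)[N:6](c2ccc(Br)cc2)[C:4](C(F)(F)F)=[CH:7]1`. On both paths, C4-C7 drops to a double bond and N2-N5 drops to a single bond. The partners are the same and the ring atoms are the same. The one thing that differs is which end meets which. In the product of path 2, the trifluoromethyl carbon C4 is bonded to N2, the nitrogen with the methyl group. In the product of path 1, C4 is bonded to N6, the nitrogen with the aryl group. I commit to that reading of the fork.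

Now I turn to the forecast made from these structures alone. The forecaster reasoned that the nitrogen chain would be electron-rich and the alkyne electron-poor. The forecaster thought that the filled orbital of the chain would meet the empty orbital of the alkyne. It reasoned that the formal negative charge would make N6 the more nucleophilic end. It thought that the trifluoromethyl group would pull the empty orbital toward C7. The forecaster expected that N6 would pair with C7 and leave N2 to close onto C4. It argued that path 1 would bring the aryl group and the trifluoromethyl group next to each other in the forming ring. It judged that this closeness would count against path 1. The forecaster expected that path 2 would have the lower barrier and that a margin would separate the two paths.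

Unless something else is named, an energy here is an electronic energy at ωB97M-V/def2-TZVP on geometries from B3LYP-D3(BJ)/def2-SVP in the gas phase, and a barrier is counted from the separated molecules. On the order of the two paths, the blind forecast that path 2 would have the lower barrier holds: the barrier in electronic energy above the separated molecules at ωB97M-V/def2-TZVP//B3LYP-D3(BJ)/def2-SVP in the gas phase on path 2, 10.9 kcal/mol, is lower than that on path 1, 12.0 kcal/mol. The blind forecast of 2.5 kcal/mol for the gap by which path 2 would lie below the other, both barriers taken in electronic energy above the separated molecules at ωB97M-V/def2-TZVP//B3LYP-D3(BJ)/def2-SVP in the gas phase, came out 1.4 kcal/mol too large, which counts as a hit.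

I fix the gap as the calculation has it: the barrier in electronic energy above the separated molecules at ωB97M-V/def2-TZVP//B3LYP-D3(BJ)/def2-SVP in the gas phase of path 1 lies 1.1 kcal/mol above that of path 2. I can write down the outcome now: path 2 is favoured over path 1, of the paths computed.

Two questions remain for me. How far have the new bonds come, and how do the atoms compare? The bond orders are of Wiberg's kind, in the IAO basis and the charges are IAO charges, at B3LYP-D3(BJ)/def2-SVP. I begin with the overall position on the path: the transition state is early in both paths.

Now each bond in turn. N2-C4 has made 33% of its change in bond order at the transition state of path 2, and N6-C7 has made 32% of its change in bond order. N2-C4 and N6-C7 are about equally far along at the transition state of path 2. I go over to the other pairing of ends. N2-C7 has made 39% of its change in bond order at the transition state of path 1, and N6-C4 has made 22% of its change in bond order.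

Next I read the charges, beginning with the nitrogen ends of the chain. The two paths are about the same in the charge on N2 and the charge on N6, all at the transition state. I move on to the alkyne. Here I find a charge of -0.11 e on C4 at the transition state of path 2 and a charge of -0.16 e on C7. The other path shows a charge of -0.13 e on C7 at the transition state of path 1 and a charge of -0.15 e on C4.

I also want the barriers at the level of the geometries. The barrier in electronic energy above the separated molecules at B3LYP-D3(BJ)/def2-SVP in the gas phase on path 2, 7.2 kcal/mol, and that on path 1, 7.6 kcal/mol, are about the same.

Last come the two products, each a ring of five atoms with one carbon-carbon double bond. The reaction energy in electronic energy between the separate, relaxed molecules of the two sides at ωB97M-V/def2-TZVP//B3LYP-D3(BJ)/def2-SVP in the gas phase on path 1, -60.5 kcal/mol, is higher than that on path 2, -63.1 kcal/mol.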